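In `C1CC[CH:8]=[N+:7]([O-:3])C1`, C8 carries one hydrogen and a ring methylene group, and the neighbouring N7 carries O3 in a six-membered ring. In `C[C:1]#[C:5]CO`, C1 carries a methyl group and C5 a hydroxymethyl group. The reaction as drawn is `C1CC[CH:8]=[N+:7]([O-:3])C1.C[C:1]#[C:5]CO>>C[C:1]1=[C:5](CO)[C@H:8]2CCCC[N:7]2[O:3]1`. The step drawn here, read from left to right, is a 1,3-dipolar cycloaddition of a nitrone to an alkyne. Two bonds form, C8-C5 and O3-C1. C8-N7 drops to a single bond, and C5-C1 is left as a double bond.

The forecaster judged the alkyne to be essentially unactivated. It reasoned that the ring would lock the nitrone in its reactive geometry and lower the barrier somewhat. The forecaster argued that bending the alkyne and pyramidalizing C8 would cost energy. It concluded that the step would not be fast. For the overall energy, the forecaster reasoned that two pi bonds would be traded for two new single bonds. It expected a clearly exothermic step, more so than with an alkene because the alkyne pi bond would be weaker.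

Unless something else is named, barriers are counted from the separated molecules and given in electronic energy, in the gas phase, at ωB97M-V/def2-TZVP//B3LYP-D3(BJ)/def2-SVP. The calculation finds a 12.4 kcal/mol barrier in electronic energy above the separated molecules at ωB97M-V/def2-TZVP//B3LYP-D3(BJ)/def2-SVP in the gas phase for the saddle point. As for the height of the climb, the blind forecast of 19.0 kcal/mol for the barrier in electronic energy above the separated molecules at ωB97M-V/def2-TZVP//B3LYP-D3(BJ)/def2-SVP in the gas phase was 6.6 kcal/mol too high. Zero-point energy comes first among the other kinds of energy, with a 14.0 kcal/mol barrier in electronic energy with zero-point energy above the separated molecules at ωB97M-V/def2-TZVP//B3LYP-D3(BJ)/def2-SVP in the gas phase. Enthalpy comes next, with a 13.2 kcal/mol barrier in enthalpy above the separated molecules at ωB97M-V/def2-TZVP//B3LYP-D3(BJ)/def2-SVP in the gas phase. The harmonic treatment of free energy brings a 28.2 kcal/mol barrier in free energy (harmonic, 1 atm) above the separated molecules at ωB97M-V/def2-TZVP//B3LYP-D3(BJ)/def2-SVP in the gas phase.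

The treatment of low modes after Grimme gives each vibration an entropy between that of a harmonic oscillator and that of a free rotor, closer to the rotor the softer the vibration, while zero-point energy and enthalpy stay harmonic. This treatment yields a 28.0 kcal/mol barrier in free energy (low modes after Grimme, 1 atm) above the separated molecules at ωB97M-V/def2-TZVP//B3LYP-D3(BJ)/def2-SVP in the gas phase. The other standard state brings a 26.3 kcal/mol barrier in free energy (harmonic, 1 M) above the separated molecules at ωB97M-V/def2-TZVP//B3LYP-D3(BJ)/def2-SVP in the gas phase and a 26.1 kcal/mol barrier in free energy (low modes after Grimme, 1 M) above the separated molecules at ωB97M-V/def2-TZVP//B3LYP-D3(BJ)/def2-SVP in the gas phase.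

The count can also start from the complex that the two molecules form. From that zero the saddle point stands at a 20.3 kcal/mol barrier in electronic energy above the complex of the two partners at ωB97M-V/def2-TZVP//B3LYP-D3(BJ)/def2-SVP in the gas phase. The free energy with Grimme's low modes, from the same zero, comes to a 22.0 kcal/mol barrier in free energy (low modes after Grimme, 1 atm) above the complex of the two partners at ωB97M-V/def2-TZVP//B3LYP-D3(BJ)/def2-SVP in the gas phase.

The step ends with a -41.6 kcal/mol reaction energy in electronic energy between the minima at the two ends of the path at ωB97M-V/def2-TZVP//B3LYP-D3(BJ)/def2-SVP in the gas phase. A second figure is a -36.6 kcal/mol reaction energy in electronic energy between the minima at the two ends of the path at B3LYP-D3(BJ)/def2-SVP in the gas phase. The separate molecules show a -50.7 kcal/mol reaction energy in electronic energy between the separate, relaxed molecules of the two sides at ωB97M-V/def2-TZVP//B3LYP-D3(BJ)/def2-SVP in the gas phase. The blind forecast of -42.0 kcal/mol for the reaction energy in electronic energy between the separate, relaxed molecules of the two sides at ωB97M-V/def2-TZVP//B3LYP-D3(BJ)/def2-SVP in the gas phase was 8.7 kcal/mol too high.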